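Look at the reactant with me, `C[C:4](N)(C[CH:9]=[CH2:5])[CH2:7][OH:6]`, and put yourself in the place of somebody who has only the drawing. The forecaster thought at once of a fragmentation around a cyclic array of the reacting atoms. What has to change is plain from the structures. H6 sits on O6 in the reactant and on C5 in the product. C4-C7 breaks, and the fragment made of C7 and O6 appears on the product side as formaldehyde, `[O:6]=[CH2:7]`. C4-C9 forms, and this new bond closes the three-membered ring of `C[C:4]1(N)C[CH:9]1[CH3:5]`. The reacting atoms H6, O6, C7, C4, C9 and C5 make up a ring of six atoms at the saddle point.

How high would you put the barrier from the drawing alone? The forecaster reasoned that the arrangement needed for the transfer would be awkward. It pictured C4 having to reach C9 at a very acute angle while the hydroxyl group would have to reach around to C5. The forecaster concluded that orbital overlap should be poor and that the barrier should be very high. It thought that the amino group and the methyl group on C4 would stabilise cationic or radical character developing there, so it expected the barrier near the bottom of its range.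

And where would the hydrogen be? The forecaster argued that handing a proton from a weakly acidic hydroxyl group to an unactivated alkene terminus should be demanding. It expected the step to cost energy as well. The forecaster inferred that H6 should sit closer to C5 than to O6 at the transition state. In the forecaster's view the oxygen would then look like a carbonyl oxygen, and C5 would be close to a methyl group. The forecaster judged the transition state to be late.

The saddle point and the energies are the RGD1 data set's: electronic energies at B3LYP-D3/TZVP in the gas phase, each side as the set optimised it, each molecule on its own. The set assigned the saddle point to this reaction with a trained classifier and reports no path followed from it at a DFT level. Bond orders (Wiberg, IAO basis) and IAO charges are ours, at B3LYP-D3(BJ)/def2-SVP on the set's geometries.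

Take the hydrogen to begin with. The optimised saddle point has a C5-H6 distance of 1.22 Å at the transition state. On that carbon-hydrogen distance, the forecast of 1.25 Å for C5-H6 was 0.03 Å too long, which counts as a hit. What about the other side of H6? There the structure shows an O6-H6 distance of 1.45 Å. The forecast of 1.45 Å for O6-H6 was exactly right, which counts as a hit.

Now the two carbon-carbon bonds, which you can set next to these. The computed geometry has a C4-C9 distance of 2.14 Å and a C4-C7 distance of 2.08 Å.

How far has each bond come at this one picture? For the pair around the hydrogen: C5-H6 has made 63% of its change in bond order, and O6-H6 has made 68% of its change in bond order. For the carbon pair: C4-C9 has made 32% of its change in bond order, and C4-C7 has made 49% of its change in bond order. C5-H6 is further along than C4-C9 at the transition state. At the transition state, O6-H6 is further along than C4-C7. The two bonds that only change their order are worth a glance too: you find C7-O6 with a bond order of 1.43 at the transition state and C9-C5 with a bond order of 1.29. If you want one figure for the whole saddle point, the four forming and breaking bonds have made 53% of their change in bond order on average. As for the look of the transition state, the blind forecast that the transition state would be late does not hold: this is a central transition state.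

That leaves the energies. Comparing the two sides, the calculation gives a reaction energy of 22.8 kcal/mol. For the way back, from cyclopropane and formaldehyde, it comes out with a reverse barrier of 47.7 kcal/mol above the separate products. And how high is the forward climb? The saddle point stands for a barrier of 70.5 kcal/mol above the reactant. Against this number, the blind forecast of 86.0 kcal/mol for the barrier was 15.5 kcal/mol too high.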